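The groups around the reacting atoms can be read from the drawing: `CCC(=O)[C:8](/[CH:7]=[CH:9]\[CH:2]=[CH2:1])=[O:4]>>CCC(=O)[C:8]1=[CH:7][CH:9]=[CH:2][CH2:1][O:4]1`. As drawn, from left to right, this step is a 6 pi electrocyclic ring closure. The reactant is an open chain of eight carbons that carries two adjacent ketone groups and a diene. C8 is the carbonyl carbon of the ketone whose oxygen, O4, reacts; its other neighbours are C7 of the diene and the carbonyl carbon of a propanoyl group, which holds the other ketone. C7 and C9 each bear one hydrogen and share a double bond, across which C8 and C2 are drawn cis. C2 bears one hydrogen and is double-bonded to C1, the methylene end of the chain, with two hydrogens. O4 is bonded to C8 alone, and C1 stands four bonds along the chain from C8. In the step, C1-O4 forms. C8-O4 drops to a single bond, C9-C7 drops to a single bond and C1-C2 drops to a single bond, while C7-C8 rises to a double bond and C2-C9 rises to a double bond. The product has a six-membered ring of O4 and five carbons; C1 now bears O4 and two hydrogens, and C8 bears O4 and the propanoyl group on a ring double bond. The two barriers are taken from the reactant at its lowest located minimum; one level serves throughout, B3LYP-D3(BJ)/def2-SVP, for geometries and harmonic frequencies too; free energies are for an ideal gas at 1 atm, 298.15 K; in this class one molecule passes through the saddle point. To reach a free energy of activation the electronic barrier is corrected for zero-point energy, for thermal enthalpy and, through minus the temperature times its change, for entropy. This step's barrier is 20.2 kcal/mol in electronic energy and 21.8 kcal/mol in free energy: a correction of +1.6 kcal/mol. 173 of this class's steps give a median correction of +0.8 kcal/mol; their middle four fifths span 0.0 kcal/mol to +1.3 kcal/mol; the step told here lies over that range. An estimate for a further step of the class: its electronic barrier and 0.8 kcal/mol on top, give or take 0.8 kcal/mol; at least four counted steps in five bear that out. Here: 20.2 kcal/mol plus 0.8 kcal/mol makes 21.0 kcal/mol, against 21.8 kcal/mol computed: 0.8 kcal/mol apart, inside the margin; the margin is the longer of that range's two sides from the median, so a step beyond the end nearer the median can still lie inside it.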